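`COC[C:1]([CH2:9][O:3][CH:5]=[CH2:8])=[CH2:6]`

Look at the ring of atoms in which the bonds change. Start at C1, go on to C9, then O3, C5, C8 and C6, and from C6 you are back at C1. In the reactant `COC[C:1]([CH2:9][O:3][CH:5]=[CH2:8])=[CH2:6]` five of these links are bonds already, and the ends C8 and C6 are both methylene carbons of double bonds with nothing between them. In the product `COC[C:1](=[CH2:9])[CH2:6][CH2:8][CH:5]=[O:3]` the picture has turned round.

What must happen? C8-C6 forms, and O3-C9 breaks. The other four bonds trade places as drawn. C5-O3 rises to a double bond, which gives the aldehyde group. C9-C1 rises to a double bond as well. C8-C5 drops to a single bond, and C1-C6 drops to a single bond. The methoxymethyl group on C1 is the same on both sides of the arrow. At the saddle point the reacting atoms form a ring of six atoms, and its shape is a boat. That saddle point, and the minima on both sides of it, were optimised at B3LYP-D3(BJ)/def2-SVP in the gas phase; every other level you will hear about is a single point on those geometries.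

Now you can put the questions. How high is the barrier at the level of the geometries? What do the two other levels make of it? And what is the reaction energy at each of them?

Before any energy, the convention: energies are given in electronic energy at B3LYP-D3(BJ)/def2-SVP in the gas phase, unless something else is named, and a barrier is counted from the reactant at its lowest located minimum.

Take the barriers in the order of the names. For this rearrangement, on the geometries optimised at B3LYP-D3(BJ)/def2-SVP, the saddle point's and those of the minima on both sides, the barrier in electronic energy above the reactant at its lowest located minimum in the gas phase comes to 30.9 kcal/mol at B3LYP-D3(BJ)/def2-SVP, 29.1 kcal/mol at B3LYP-D3(BJ)/6-31G(d) and 36.7 kcal/mol at M06-2X/6-311+G(d,p).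

What about the two sides of the arrow? With the geometries' own level, the calculation finds a reaction energy of -19.5 kcal/mol in electronic energy between the separate, relaxed molecules of the two sides at B3LYP-D3(BJ)/def2-SVP in the gas phase. Keeping the name before the slash and changing what stands behind it, you get a reaction energy of -20.5 kcal/mol in electronic energy between the separate, relaxed molecules of the two sides at B3LYP-D3(BJ)/6-31G(d)//B3LYP-D3(BJ)/def2-SVP in the gas phase. The third level yields a reaction energy of -18.7 kcal/mol in electronic energy between the separate, relaxed molecules of the two sides at M06-2X/6-311+G(d,p)//B3LYP-D3(BJ)/def2-SVP in the gas phase.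

Only now the shifts of the barrier, in the same order. For the second level, in electronic energy in the gas phase, the change from B3LYP-D3(BJ)/def2-SVP to B3LYP-D3(BJ)/6-31G(d)//B3LYP-D3(BJ)/def2-SVP lowers the barrier, counted from the reactant at its lowest located minimum, by 1.9 kcal/mol. For the third, in electronic energy in the gas phase, the change from B3LYP-D3(BJ)/def2-SVP to M06-2X/6-311+G(d,p)//B3LYP-D3(BJ)/def2-SVP raises the barrier, counted from the reactant at its lowest located minimum, by 5.7 kcal/mol.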